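`[H]/[N:2]=[C:3](N)/[C:9](O)=[N:5]\[NH2:8]`

Six atoms carry every change in this step: H8, N8, N5, C9, C3 and N2, and at the saddle point they close into a ring of six. The reactant is `[H]/[N:2]=[C:3](N)/[C:9](O)=[N:5]\[NH2:8]`, the product `[H]/[N:8]=[N:5]\[C:9](O)=[C:3](N)[NH2:2]`. What has to happen can be read from the two drawings. H8 sits on N8 at one end of the chain, and N2, an imine nitrogen, stands at the other end. N8-H8 breaks and N2-H8 forms. The chain between them is redrawn in the same step. N5-N8 rises to a double bond. C9-N5 drops to a single bond. C9-C3 rises to a double bond. C3-N2 drops to a single bond. The hydroxyl group on C9 and the amino group on C3 keep their places on both sides of the arrow.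

So much for the drawings; they carry no energy. How high is the climb to that ring, and how does the product end stand against the reactant end? And, the sceptic's real question, how much does the answer depend on who is asked? Before any number, the convention must be fixed: energies are given in electronic energy at B3LYP-D3(BJ)/def2-SVP in the gas phase, unless something else is named, and a barrier is counted from the minimum at the reactant end of the path.

What does the geometry's own level say of the step? The calculation gives a barrier of 41.0 kcal/mol in electronic energy above the minimum at the reactant end of the path at B3LYP-D3(BJ)/def2-SVP in the gas phase. For the two ends of the path it gives a reaction energy of 28.6 kcal/mol in electronic energy between the minima at the two ends of the path at B3LYP-D3(BJ)/def2-SVP in the gas phase.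

Which part of that barrier belongs to the dispersion term? Here the calculation says that at B3LYP-D3(BJ)/def2-SVP, in electronic energy, the D3(BJ) dispersion term moves the barrier, counted from the minimum at the reactant end of the path, by 0.5 kcal/mol, which counts as about the same. The reaction energy then stands as a reaction energy of 28.8 kcal/mol in electronic energy between the minima at the two ends of the path at B3LYP/def2-SVP//B3LYP-D3(BJ)/def2-SVP in the gas phase.

What does another functional with another basis set make of the same structures? According to the calculation, going from B3LYP-D3(BJ)/def2-SVP to M06-2X/def2-TZVP//B3LYP-D3(BJ)/def2-SVP, in electronic energy in the gas phase, raises the barrier, counted from the minimum at the reactant end of the path, by 2.1 kcal/mol. Beside it the calculation places a reaction energy of 28.2 kcal/mol in electronic energy between the minima at the two ends of the path at M06-2X/def2-TZVP//B3LYP-D3(BJ)/def2-SVP in the gas phase.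

One further voice remains to be heard. By the calculation, going from B3LYP-D3(BJ)/def2-SVP to ωB97M-V/def2-TZVP//B3LYP-D3(BJ)/def2-SVP, in electronic energy in the gas phase, raises the barrier, counted from the minimum at the reactant end of the path, by 2.2 kcal/mol. For the ends of the path this gives a reaction energy of 28.8 kcal/mol in electronic energy between the minima at the two ends of the path at ωB97M-V/def2-TZVP//B3LYP-D3(BJ)/def2-SVP in the gas phase.

How do the four barriers look side by side? The calculation finds that, with the saddle point and the minima on both sides kept as optimised at B3LYP-D3(BJ)/def2-SVP, the barrier in electronic energy above the minimum at the reactant end of the path in the gas phase comes to 41.5 kcal/mol at B3LYP/def2-SVP, 43.1 kcal/mol at M06-2X/def2-TZVP, 43.2 kcal/mol at ωB97M-V/def2-TZVP and 41.0 kcal/mol at B3LYP-D3(BJ)/def2-SVP.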